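Notes to self on the cycloaddition `Cl[C:1]1=[CH:9][CH:7]=[CH:2]C1.COC(=O)[C:5](Br)=[CH2:6]>>COC(=O)[C@@:5]1(Br)[C@H:2]2C[C@:1](Cl)([CH:9]=[CH:7]2)[CH2:6]1`. What the forecaster could see: the two drawn reactants, the drawn product, the bonds that change, and the exo, s-cis arrangement of the approach. What it could not see: any energy, any length, any bond order from the calculation.

Reading the structures. Partner A is `Cl[C:1]1=[CH:9][CH:7]=[CH:2]C1`, which bears C1, C2, C7 and C9, and partner B is `[CH2:6]=[C:5](Br)C(=O)OC`, which bears C5 and C6. The five-membered ring carries its chlorine on C1, and C2 is the other end of the diene unit, bearing only hydrogen. In the alkene, C6 is the methylene end, and C5 carries both the bromine and the ester group. C1-C6 forms and C2-C5 forms. The reacting atoms make a ring of six atoms at the saddle point.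

Now the forecast, retold briefly. The forecaster reasoned that substituents on both molecules should keep the two new bonds from forming evenly. It reasoned that the ester group would pull electron density away from the alkene and leave C6 as the more exposed site. The bond from C6 to C1 was therefore expected to be the shorter one at the transition state. The forecaster thought that C2-C5 should trail, because C5 carries two substituents, and that its distance would stay noticeably longer. For the barrier, the forecaster argued that a cyclic diene locked in its reactive shape should react readily. It reasoned that the halogens on both molecules would reduce the frontier gap somewhat. The forecaster judged that the placement of chlorine and ester in the product was an electronically unfavourable pairing, so the barrier should sit somewhat above that of an unsubstituted pair while remaining moderate. On position, the forecaster expected both new bonds to be long relative to their final values, with the transition state coming early.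

On to the calculation, geometry to begin with. The optimised saddle point has C1-C6 measuring 2.03 Å at the transition state, against C1-C6 measuring 1.56 Å at the product end of the path. The blind forecast of 2.15 Å for C1-C6 at the transition state is 0.12 Å longer than the calculated value and counts as a hit. The other new bond comes out as C2-C5 measuring 2.50 Å. For this distance, the forecast of 2.50 Å for C2-C5 is exactly the calculated value and counts as a hit.

How far along are the bonds? A convention is needed here: charges are IAO charges and bond orders are Wiberg bond orders in the IAO basis, at B3LYP-D3(BJ)/def2-SVP. By that measure, C1-C6 has made 49% of its change in bond order at the transition state, and C2-C5 has made 25% of its change in bond order. On average the two forming bonds stand at 37% of their change in bond order. As for where the saddle point sits on the path, the blind forecast that the transition state would be early holds: the transition state is early.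

Energies at the end. Convention for these: barriers are counted from the separated molecules; unless something else is named they are given in electronic energy, in the gas phase, at ωB97M-V/def2-TZVP//B3LYP-D3(BJ)/def2-SVP. The geometry level by itself yields a barrier of 6.5 kcal/mol in electronic energy above the separated molecules at B3LYP-D3(BJ)/def2-SVP in the gas phase. The product side is reached with a -33.3 kcal/mol reaction energy in electronic energy between the separate, relaxed molecules of the two sides at ωB97M-V/def2-TZVP//B3LYP-D3(BJ)/def2-SVP in the gas phase. The climb to the saddle point is a barrier of 12.7 kcal/mol in electronic energy above the separated molecules at ωB97M-V/def2-TZVP//B3LYP-D3(BJ)/def2-SVP in the gas phase. The blind forecast of 16.0 kcal/mol for the barrier in electronic energy above the separated molecules at ωB97M-V/def2-TZVP//B3LYP-D3(BJ)/def2-SVP in the gas phase lies 3.3 kcal/mol over the calculated value.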